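`N1(C(c2cc(ccc2C1=O)Cl)(C)C)c1cncc(c1)O[C@@H]1[CH2:1][N:5]([CH2:2]C1)[C:4](=[O:3])C`
`c1cc(ccc1F)-c1nc2n(C[CH2:8][N:7]([C:11](=[O:9])[CH2:10]N)[C@@H:6]2C)c1Nc1cc(c(F)cc1)Cl`

Start with what sits on the nitrogen. Ring methylene carbons C1 and C2 flank N5 inside a five-membered ring, and C4 holds O3 and a methyl group: this is `N1(C(c2cc(ccc2C1=O)Cl)(C)C)c1cncc(c1)O[C@@H]1[CH2:1][N:5]([CH2:2]C1)[C:4](=[O:3])C`, molecule A. Around N7 the ring is six-membered and fused to an imidazole. C6 carries a methyl group and a bond to an imidazole carbon, C8 is a ring methylene, and C11 holds O9 and C10, a methylene bearing a free amino group: this is `c1cc(ccc1F)-c1nc2n(C[CH2:8][N:7]([C:11](=[O:9])[CH2:10]N)[C@@H:6]2C)c1Nc1cc(c(F)cc1)Cl`, molecule B. Each shows a rotation about the bond from carbon to nitrogen in a tertiary amide. What is alike at the moving part: the nitrogen is a ring member with its two ring neighbours, the carbonyl carbon lies outside the ring, and that carbon holds an oxygen and one carbon group. What differs: in molecule A both ring neighbours of the nitrogen are methylene carbons, and the ether oxygen hangs on the ring carbon bonded to C1. In molecule B one neighbour, C6, is branched, and the carbon group on the carbonyl carries an amino group instead of ending as a methyl. A neural network potential named OrbMol v2 yielded both energies and geometries. Take molecule A first and keep track of the atoms on the ring side. C2 and C1 of molecule A trade places: C2 is on the side of O3 before the turn, C1 after the turn. C4-N5 of molecule A reads 1.45 Å in the transition structure, against 1.36 Å before the turn and 1.36 Å after the turn. Barriers start from the first minimum, in gas-phase electronic energy. The path takes a climb of 17.9 kcal/mol to the saddle point for molecule A. One starting conformer of each molecule was followed. The second minimum of molecule A sits 2.9 kcal/mol above the first. OrbMol v2 approximates ωB97M-V/def2-TZVPD. Now the same walk through molecule B, beginning with the atom bookkeeping. Before the turn C6 of molecule B stands on the side of O9, and after the turn C8 does. At the transition state both groups on N7 of molecule B lean toward O9, one on each face of the carbonyl plane. The dihedral angle O9-C11-N7-C8 of molecule B goes from about 170° before the turn to 58° at the saddle point and to about 10° after the turn. The torsion angle O9-C11-N7-C6 of molecule B reads -64° in the transition state, against about 5° before the turn and about 155° after the turn. Next come the bonds and the angles. At the saddle point C11-N7 of molecule B comes to 1.45 Å; it is 1.37 Å before the turn and 1.38 Å after the turn. C11-C10 of molecule B reads 1.51 Å at the saddle point, against 1.53 Å before the turn and 1.53 Å after the turn. C11-O9 of molecule B moves from 1.22 Å through 1.20 Å at the transition state to 1.22 Å. The sum of the three bond angles at N7 of molecule B goes from 359° before the turn to about 330° at the saddle point and to 352° after the turn. The energies give a 10.6 kcal/mol barrier for molecule B and 7.7 kcal/mol for the reverse step of molecule B. Counted from the start, the final form of molecule B is 2.9 kcal/mol higher. Each molecule has one computed transition state here, and more may exist. Now set the pair side by side. From molecule B to molecule A the barrier goes up by 7.3 kcal/mol. Molecule A carries a pyridine and a chlorinated lactam through its ether oxygen, and molecule B carries fluorinated aryl groups on its imidazole. These molecules differ in more than the groups next to the axis.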